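In `c1cc(/[C:9](=[CH:6]/[CH:8]=[CH2:5])[CH:2]=[CH2:3])ccn1>>c1cc([C:9]2=[CH:2][CH2:3][CH2:5][CH:8]=[CH:6]2)ccn1`, the groups at the reacting atoms can be read from the labelled structures: C9 carries a pyridine ring, joined through the ring carbon opposite the nitrogen, and the other five reacting carbons carry hydrogen atoms as their sole substituents. As drawn, from left to right, this step is a 6 pi electrocyclic ring closure.

The reactant `[CH2:5]=[CH:8]/[CH:6]=[C:9](\[CH:2]=[CH2:3])c1ccncc1` is an open chain of six carbons, running C3, C2, C9, C6, C8, C5, with the pyridine ring as its one branch. Three double bonds, C2-C3, C6-C9 and C5-C8, alternate along this chain with two single bonds, C9-C2 and C8-C6, so the chain is a conjugated hexatriene. As drawn, C2 and C8 stand cis to each other across the middle double bond, C6-C9. C3 and C5 are the two chain ends, and each is a methylene end. C2, C6 and C8 each bear one hydrogen, and C9 bears none. The pyridine nitrogen lies outside the six reacting atoms, and the bonds of the pyridine ring stand in none of the changes. The two methylene ends are joined in this step: the new bond C5-C3 forms, and one bond forms while none breaks. C2-C3, C6-C9 and C5-C8 each drop to a single bond, whereas C9-C2 and C8-C6 each rise to a double bond. The product `[CH:8]1=[CH:6][C:9](c2ccncc2)=[CH:2][CH2:3][CH2:5]1` holds a new six-membered carbon ring, a cyclohexadiene in which C3 and C5 are now neighbouring ring methylene groups and C9, now a ring atom, bears the pyridine ring.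

Electronic energies in the gas phase, barriers from the reactant at its lowest located minimum; both levels on geometries from B3LYP-D3(BJ)/def2-SVP. 27.5 kcal/mol at B3LYP-D3(BJ)/def2-SVP, 30.0 kcal/mol at ωB97M-V/def2-TZVP: this step's barrier moves by +2.5 kcal/mol between the two. Over 171 steps of the class, computed alike, that change has a median of +1.8 kcal/mol; its middle eight tenths run from +1.0 kcal/mol to +3.1 kcal/mol: this step lies inside that span. Add the class's median to a barrier at B3LYP-D3(BJ)/def2-SVP: in eight of ten or more of these steps the sum lay within 1.3 kcal/mol of the barrier at ωB97M-V/def2-TZVP; on a next step of the class allow for as much. For this step the sum is 29.3 kcal/mol and the barrier at ωB97M-V/def2-TZVP 30.0 kcal/mol: 0.7 kcal/mol apart, within the allowance.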